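Bonds that have to change in `CO[C:2]1=[C:10](C)[N:5](c2ccccc2)[C:9](=[O:6])[C:8]1=[O:1]>>CO[C:2](/[C:10](C)=[N:5]/c1ccccc1)=[C:8]=[O:1].[C-:9]#[O+:6]`: N5-C9, C9-C8, N5-C10, C9-O6, C8-C2 and C2-C10.

The step drawn here, read from left to right, is a loss of carbon monoxide from a pyrrole-2,3-dione to an imidoylketene.

Reactant: a ring of five atoms, read round as C2, C10, N5, C9, C8 and back to C2, so four carbons and one nitrogen. C2 and C10 are the doubly bonded pair of the ring. C9 carries O6 and C8 carries O1, each as a carbonyl, and these two carbonyl carbons are neighbours. N5 sits between C10 and C9, so C9 is the carbonyl carbon on nitrogen and C8 is the one on C2.

Groups at the reacting atoms, as drawn: C2 bears a methoxy group, C10 a methyl group and N5 a phenyl group. C9 and C8 bear only their oxygens and their ring neighbours. All five ring atoms are reacting atoms, and the three that carry a group keep it in the open-chain product.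

Now the bonds, one at a time. Two bonds break, N5-C9 and C9-C8, and both of them are at C9. That cuts C9 out of the ring with O6 still on it, so the one ring opens and a separate two-atom molecule leaves. As drawn, that molecule has a triple bond between C9 and O6, with a formal negative charge on C9 and a formal positive charge on O6.

No bond forms between atoms that were apart in the reactant. The rest of the work is a shift of bonds along the remaining chain. N5-C10 rises to a double bond. C2-C10 drops to a single bond. C8-C2 rises to a double bond.

Reading the larger product along its chain: the phenyl group on N5, then N5 doubly bonded to C10, which carries the methyl group, then a single bond to C2, which carries the methoxy group, then C2 doubly bonded to C8, and C8 doubly bonded to O1. C8 therefore has double bonds on both sides, which is the ketene end, and the nitrogen end is the imidoyl part of the name. Two molecules stand on the right of the arrow, one on the left.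

How far a bond has come means the share that it has made of its change in Wiberg bond order between the path's two ends; energies are electronic, at B3LYP-D3(BJ)/def2-SVP, in the gas phase, counted from the minimum at the reactant end of the path.

47.1 kcal/mol up to the saddle point, +39.7 kcal/mol from end to end of the path.

The saddle point in numbers: N5-C9 2.22 Å (bond order 0.23) and C9-C8 2.34 Å (bond order 0.19).

There the two breaking bonds have come 79% of their way on the mean; in its class, 49 steps computed alike, the median is 75% and eight of ten lie between 71% and 78%: this step lies at the upper edge of that span, within a point of its end.

These steps split at their median reaction energy, +39.7 kcal/mol: the less uphill half has its saddle points at a median of 73%, the other half at 75%: in this class the bonds have come less far at the saddle points of the less uphill steps; this step is of the less uphill half.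

Its class beside two others computed alike, in the order of their median reaction energies; each gives that median and the median of how far the bonds have come at the saddle points: a 1,3-dipolar cycloaddition of a nitrile oxide to an alkene, 1,461 steps: -34.6 kcal/mol, 26%; a 4 pi electrocyclic ring closure of a pentadienyl cation, 43 steps: -19.5 kcal/mol, 29%; this step's class, 49 steps: +39.7 kcal/mol, 75%.

Within 4 points of the median of this step's class: there lie eight of ten or more of its steps, and so much a next step of the class has to allow for; less far the less uphill that next step is. With the geometries unchanged, a better level, ωB97M-V/def2-TZVP, gives this step a reaction energy of +31.4 kcal/mol. At ωB97M-V/def2-TZVP the median reaction energy for this step's class would be about +31 kcal/mol in place of +39.7 kcal/mol. At ωB97M-V/def2-TZVP the median reaction energy for the 1,3-dipolar cycloaddition of a nitrile oxide to an alkene would be about -45 kcal/mol in place of -34.6 kcal/mol.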